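The reactant end of the path holds two separate molecules, the diazo compound `C[Si](C)(C)[CH:6]=[N+:5]=[N-:4]` and the alkyne `C[C:9]#[C:7]c1ncco1`. In the diazo compound, C6 carries a hydrogen and a trimethylsilyl group and is bonded to N5, which in turn is bonded to the terminal N4. In the alkyne, C7 and C9 share a triple bond; C9 carries a methyl group, and C7 carries a five-membered ring that holds one oxygen and one nitrogen. The step as drawn is `C[Si](C)(C)[CH:6]=[N+:5]=[N-:4].C[C:9]#[C:7]c1ncco1>>C[Si](C)(C)[C@@H:6]1[N:5]=[N:4][C:9](C)=[C:7]1c1ncco1`. The step drawn here, read from left to right, is a 1,3-dipolar cycloaddition of a diazo compound to an alkyne.

The bond orders are of Wiberg's kind, in the IAO basis. Two bonds form, C6-C7 and N4-C9, and they close a ring of five atoms: C6, N5, N4, C9 and C7. C6-N5 is drawn double on the left and drops to a single bond on the right. C7-C9 is a triple bond on the left and a double bond in the new ring. The methyl group stays on C9, the ring with oxygen and nitrogen stays on C7, and C6 keeps its hydrogen and its silyl group. The molecule on the right is `C[C:9]1=[C:7](c2ncco2)[C@H:6]([Si](C)(C)C)[N:5]=[N:4]1`, with C6 as a stereocentre.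

The level is B3LYP-D3(BJ)/def2-SVP in the gas phase, the energies are given in electronic energy and a barrier is counted from the complex of the two partners, unless something else is named. The atoms to watch are C6 and C7 on one side, N4 and C9 on the other. 2% into the stretch of the path in which the bonds change, the electronic energy at B3LYP-D3(BJ)/def2-SVP in the gas phase stands at 10.6 kcal/mol above the complex of the two partners; C6-C7 is 2.62 Å long (bond order 0.06), N4-C9 is 2.66 Å long (0.06).

Where along the path does the transition state lie? The transition state is reached at 34% of the stretch of the path in which the bonds change.

How high does that saddle point stand? The calculation gives a 17.7 kcal/mol barrier in electronic energy above the complex of the two partners at B3LYP-D3(BJ)/def2-SVP in the gas phase. Beside it stands a 19.1 kcal/mol barrier in electronic energy above the complex of the two partners at ωB97M-V/def2-TZVP//B3LYP-D3(BJ)/def2-SVP in the gas phase.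

How far have the two forming bonds come at the transition state? The two forming bonds have made 25% of their change in bond order at the transition state, on average: by that measure (under 40% early, over 60% late) it is early; where it lies on the way, in per cent of the stretch, is another measure. The path runs in one stage.

Back to C6-C7 and N4-C9, this time on the other side of the transition state, where C6, N5, N4, C9 and C7 are joined in the ring. 98% into the stretch of the path in which the bonds change, the electronic energy at B3LYP-D3(BJ)/def2-SVP in the gas phase stands at 37.4 kcal/mol below the complex of the two partners; C6-C7 is 1.53 Å long (bond order 1.02), N4-C9 is 1.47 Å long (1.09).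

At 98% of that stretch the path is not yet at its end: the energy there lies 13.7 kcal/mol above the minimum at the product end of the path. The step as a whole shows a -51.1 kcal/mol reaction energy in electronic energy between the minima at the two ends of the path at B3LYP-D3(BJ)/def2-SVP in the gas phase.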